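The ring of atoms in which the bonds change is read from the reaction as drawn: `CC(C)(C)[N+:8](=[CH2:6])[O-:7].Br[C:1]#[CH:3]>>CC(C)(C)[N:8]1[CH2:6][C:1](Br)=[CH:3][O:7]1`. The step drawn here, read from left to right, is a 1,3-dipolar cycloaddition of a nitrone to an alkyne. At the saddle point the reacting atoms form a ring of five atoms: C6, N8 and O7 from the nitrone, C1 and C3 from the alkyne.

Take the nitrone. C6 is a methylene end, with two hydrogens and a double bond to N8. N8 carries a formal positive charge and a tert-butyl group, bonded through that group's quaternary carbon. O7 is joined to N8 by a single bond, carries a formal negative charge and has no other partner. The two formal charges sit on neighbouring atoms, and the molecule as a whole is neutral.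

The alkyne is a two-carbon unit, with C1 and C3 joined by a triple bond. C1 carries bromine and C3 carries hydrogen.

Two bonds form. The new bond C6-C1 joins the methylene end of the nitrone to the bromine-bearing carbon of the alkyne. The new bond O7-C3 joins the oxygen of the nitrone to the hydrogen-bearing carbon. C6-N8 drops to a single bond, and C1-C3 drops from a triple bond to a double bond.

The product `CC(C)(C)[N:8]1[CH2:6][C:1](Br)=[CH:3][O:7]1` is neutral, with the formal charges on N8 and O7 gone, and what is new in it is a ring of five atoms closed by those two bonds. In that ring C6 is a methylene carbon between N8 and C1, the double bond runs between C1, which bears the bromine, and C3, which bears its hydrogen, and N8 bears the tert-butyl group.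

B3LYP-D3(BJ)/def2-SVP for energies, geometries and harmonic frequencies alike, ideal gases at 298.15 K and 1 atm each; in this class two molecules meet at the saddle point, and barriers count from the separated molecules. Added here are the changes in zero-point energy and thermal enthalpy and the entropy term, which is minus the temperature times the change in entropy. 7.0 kcal/mol in electronic energy, 19.0 kcal/mol in free energy: a correction of +12.0 kcal/mol. The entropy term alone comes to +11.5 kcal/mol: at the saddle point two molecules move as one unit, and free motion has turned into vibration. 201 reactions counted for the class: a median correction of +13.1 kcal/mol, four in five between +12.0 kcal/mol and +14.2 kcal/mol; here it lies at the lower end of that range. For a further reaction of the class: its electronic barrier plus 13.1 kcal/mol, margin 1.1 kcal/mol: enough in at least four of five counted reactions. For this reaction the sum is 20.1 kcal/mol, the computed barrier 19.0 kcal/mol: a gap of 1.1 kcal/mol, inside the margin.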